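Pair for my notes: `C[C@:5]1(c2ccc(F)cc2)[CH2:7][CH:2]=[N:8]1>>C/[C:5](c1ccc(F)cc1)=[N:8]\[CH:2]=[CH2:7]` and `CC(=O)O[C@:5]1(C)[CH2:7][CH:2]=[N:8]1>>CC(=O)O/[C:5](C)=[N:8]/[CH:2]=[CH2:7]`. The pair shown is made of two reactions of a single class: from left to right as drawn, a four-electron ring opening of a 1-azetine each time.

The single change: the 4-fluorophenyl member has a 4-fluorophenyl group on C5 where the acetoxy member has an acetoxy group. The 4-fluorophenyl group is bonded to C5 through a carbon of its benzene ring, with the fluorine para to that carbon; the acetoxy group is bonded to C5 through its single-bonded oxygen. Each left-hand side is a four-membered ring with one double bond. The ring atoms in sequence are C5, C7, C2 and N8, with the double bond between C2 and N8; C7 is a methylene carbon, and C5 also carries a methyl group. Each right-hand side is an open chain: C7 is now its methylene end, joined through C2 and N8 to C5. The bond changes are the same in both members. C7-C5 breaks. C7-C2 rises to a double bond, N8-C5 rises to a double bond, and C2-N8 drops to a single bond. The changed group stands directly on C5 on both sides, and C5 is an atom whose bonds change: on the left it is a ring carbon bonded to C7 and N8, on the right the carbon of the double bond to N8.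

The level B3LYP-D3(BJ)/def2-SVP and the gas phase are common to the four reaction energies; one definition serves both members: right-hand side less left-hand side, taken between the reactant and the product, each at its lowest located minimum; lower means more negative or less positive, and a lower member is named only where the two differ by more than 1.0 kcal/mol; reactants and products keep the structures optimised at B3LYP-D3(BJ)/def2-SVP, where their harmonic frequencies are computed as well; in the free energies the temperature is 298.15 K and each molecule is an ideal gas at 1 atm. The reaction energies in electronic energy are -12.8 kcal/mol (the 4-fluorophenyl member) and -10.4 kcal/mol (the acetoxy member); the 4-fluorophenyl member's reaction energy is the lower of the two, by 2.4 kcal/mol. In free energy, -14.4 kcal/mol is computed as the reaction energy of the 4-fluorophenyl member, -13.3 kcal/mol as that of the acetoxy member; the 4-fluorophenyl member's reaction energy is the lower of the two, by 1.1 kcal/mol. The difference, the acetoxy member's reaction energy less the 4-fluorophenyl member's, is itself a reaction energy: that of a formal exchange, the acetoxy member's reaction run forwards and the 4-fluorophenyl member's run backwards. On going from electronic energy to free energy the reaction energy of the 4-fluorophenyl member shifts by -1.6 kcal/mol, the one of the acetoxy member by -2.9 kcal/mol; that takes the difference from +2.4 kcal/mol to +1.1 kcal/mol: a change of 1.3 kcal/mol. For this class the count runs over 313 pairs, which draw on 264 reactions: one reaction energy shifts by 1.5 kcal/mol and a pair's difference by 0.4 kcal/mol (median sizes); in eight pairs out of ten the difference changes by 1.0 kcal/mol at most; for the 232 pairs that can be ranked in electronic energy, the ranking in free energy is the same in 198, reversed in none and too close to call in 34; this pair is part of that count. For one more pair from the class, take the difference as it stands in electronic energy and use that value in free energy: eight pairs out of ten stay within 1.0 kcal/mol; the ranking is kept in 198 of 232 ranked pairs; the 0.4 kcal/mol of a difference compares with 1.5 kcal/mol for a reaction energy on its own: at least double; the 1.0 kcal/mol reflects how the differences scatter, not how accurate the harmonic treatment is. For this pair the rule is off by 1.3 kcal/mol, a miss outside the 1.0 kcal/mol that covers eight pairs in ten; the ranking is the same both times: the 4-fluorophenyl member lies lower in electronic energy and in free energy.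

How often such an estimate holds was counted on some computed cases of the class; for further cases it may hold less often.

With the geometries unchanged, a better level, ωB97M-V/def2-TZVP, gives electronic reaction energies of -5.7 kcal/mol for the 4-fluorophenyl member and -4.7 kcal/mol for the acetoxy member. By those values the two reaction energies are too close to rank. In free energy, by the same corrections as above, they become -7.3 kcal/mol for the 4-fluorophenyl member and -7.6 kcal/mol for the acetoxy member, so there the two reaction energies are too close to rank.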